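The first molecule, `CO[c:6]1o[cH:9][cH:7][cH:5]1`, is a five-membered ring with one oxygen, and a methoxy group stands on C6, directly next to that ring oxygen. C9, the other carbon bound to the ring oxygen, carries hydrogen. C5 and C7 complete the ring; as drawn, C6-C5 and C7-C9 are its double bonds and C5-C7 is the single bond between them. The second molecule, `c1cncc(C[CH:8]=[O:1])c1`, is an aldehyde: C8 is the carbonyl carbon, double-bonded to O1, and a methylene group links C8 to a pyridine ring, at the carbon next but one to the ring nitrogen.

The step as drawn is `CO[c:6]1o[cH:9][cH:7][cH:5]1.c1cncc(C[CH:8]=[O:1])c1>>CO[C@:6]12O[C@H:9]([CH:7]=[CH:5]1)[O:1][C@H:8]2Cc1cccnc1`. As drawn, from left to right, this step is a hetero-Diels-Alder reaction of a diene with a heterodienophile. Two bonds form: C6-C8 and C9-O1. C8-O1 drops to a single bond, C6-C5 and C7-C9 each drop to a single bond, and C5-C7 rises to a double bond. At the saddle point the reacting atoms form a ring of six atoms, and the approach is exo.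

The saddle point and the minima on both sides were optimised at B3LYP-D3(BJ)/def2-SVP; every other level named here is a single point on those geometries. What barrier does each level give for this saddle point? What reaction energy does each give? By how much does each barrier differ from the one at the geometry's own level?

What follows is electronic energy at B3LYP-D3(BJ)/def2-SVP in the gas phase, with each barrier counted from the separated molecules, wherever nothing else is named. The geometry's own level places the saddle point at a barrier of 19.7 kcal/mol in electronic energy above the separated molecules at B3LYP-D3(BJ)/def2-SVP in the gas phase. A first single point yields a barrier of 22.2 kcal/mol in electronic energy above the separated molecules at M06-2X/6-311+G(d,p)//B3LYP-D3(BJ)/def2-SVP in the gas phase. The same functional with another basis set returns a barrier of 24.8 kcal/mol in electronic energy above the separated molecules at M06-2X/def2-TZVP//B3LYP-D3(BJ)/def2-SVP in the gas phase. With that basis set and a different functional, the saddle point carries a barrier of 20.9 kcal/mol in electronic energy above the separated molecules at PBE0-D3(BJ)/def2-TZVP//B3LYP-D3(BJ)/def2-SVP in the gas phase. One further functional on that basis set yields a barrier of 26.5 kcal/mol in electronic energy above the separated molecules at ωB97X-D/def2-TZVP//B3LYP-D3(BJ)/def2-SVP in the gas phase.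

Now the reaction energies. The geometry's own level returns a 0.1 kcal/mol reaction energy in electronic energy between the separate, relaxed molecules of the two sides at B3LYP-D3(BJ)/def2-SVP in the gas phase. The first single point yields a -3.3 kcal/mol reaction energy in electronic energy between the separate, relaxed molecules of the two sides at M06-2X/6-311+G(d,p)//B3LYP-D3(BJ)/def2-SVP in the gas phase. The second brings a -0.9 kcal/mol reaction energy in electronic energy between the separate, relaxed molecules of the two sides at M06-2X/def2-TZVP//B3LYP-D3(BJ)/def2-SVP in the gas phase. The third yields a -2.6 kcal/mol reaction energy in electronic energy between the separate, relaxed molecules of the two sides at PBE0-D3(BJ)/def2-TZVP//B3LYP-D3(BJ)/def2-SVP in the gas phase. The fourth returns a 1.6 kcal/mol reaction energy in electronic energy between the separate, relaxed molecules of the two sides at ωB97X-D/def2-TZVP//B3LYP-D3(BJ)/def2-SVP in the gas phase.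

Next come the barriers set against the geometry's own level, in the same sequence. For the first single point, from B3LYP-D3(BJ)/def2-SVP to M06-2X/6-311+G(d,p)//B3LYP-D3(BJ)/def2-SVP the barrier, counted from the separated molecules, rises by 2.5 kcal/mol; both barriers are in electronic energy in the gas phase. For the second, from B3LYP-D3(BJ)/def2-SVP to M06-2X/def2-TZVP//B3LYP-D3(BJ)/def2-SVP the barrier, counted from the separated molecules, rises by 5.1 kcal/mol; both barriers are in electronic energy in the gas phase. For the third, from B3LYP-D3(BJ)/def2-SVP to PBE0-D3(BJ)/def2-TZVP//B3LYP-D3(BJ)/def2-SVP the barrier, counted from the separated molecules, rises by 1.2 kcal/mol; both barriers are in electronic energy in the gas phase. For the fourth, from B3LYP-D3(BJ)/def2-SVP to ωB97X-D/def2-TZVP//B3LYP-D3(BJ)/def2-SVP the barrier, counted from the separated molecules, rises by 6.8 kcal/mol; both barriers are in electronic energy in the gas phase.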